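Start with what the drawing puts on the reacting atoms: an acetyl group and a methyl group on one nitrogen, a pyridine ring on the other nitrogen, and a methyl group on the carbon between them: `C[C:2](=O)[N:5](C)/[C:1](C)=[N:6]/c1ccncc1>>C[C:2](=O)[N:6](c1ccncc1)/[C:1](C)=[N:5]/C`. The step drawn here, read from left to right, is a 1,3-shift of an acyl group between the two nitrogens of an amidine.

Now the labels. C1 is the amidine carbon, with a single bond to N5 and a double bond to N6. C2 is the carbonyl carbon of the acetyl group, and in the reactant it is bonded to N5. N5 has three neighbours: C1, C2 and its methyl carbon. N6 has two: C1 and the ring carbon para to the pyridine nitrogen. At C2, the new bond C2-N6 forms and C2-N5 breaks. Within the amidine, N5-C1 rises to a double bond and C1-N6 drops to a single bond. The product is an amidine too, with three neighbours on N6 and two on N5. Reactant and product are isomers, and both are neutral as drawn.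

Every structure stays as optimised in the gas phase; a solvent model changes the energy alone; barriers are told in electronic energy, at B3LYP-D3(BJ)/def2-SVP; a barrier is counted from the reactant at its lowest located minimum. From the gas phase to a conductor-like polarizable continuum model of acetonitrile this step's barrier goes from 30.4 kcal/mol to 27.1 kcal/mol; that makes a shift of -3.3 kcal/mol. Among the steps counted for the class, 86 in all, the shift of the barrier has -2.1 kcal/mol as its median and -3.8 kcal/mol to -0.8 kcal/mol as the span of eight in ten; this step is one of the counted; it lies within that span. As for a further step of this class, the class's rule gives that step's barrier in the conductor-like model of acetonitrile as the one in the gas phase less 2.1 kcal/mol, in most cases within 1.7 kcal/mol (so far does the span reach from its median); the margin is on the shift alone, not on how true the continuum model is; the margin of this class is larger than half of its median shift (1.7 kcal/mol against 2.1 kcal/mol): in eight of ten counted steps the barrier shifts the same way, by -3.8 kcal/mol at one end and -0.8 kcal/mol at the other. On the present step 30.4 kcal/mol less 2.1 kcal/mol comes out at 28.3 kcal/mol; computed in the conductor-like model of acetonitrile, the barrier is 27.1 kcal/mol, and that leaves 1.2 kcal/mol, inside the margin; with nothing taken off the gap would be 3.3 kcal/mol.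

How often such an estimate holds was counted on some computed cases of the class; for further cases it may hold less often.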